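`COCc1cc[c:1]([N:8]=[N+:5]=[N-:2])[n:4]c1`

As drawn, the azide group sits on C1 of a pyridine ring, and the ring nitrogen N4 stands directly next to C1: `COCc1cc[c:1]([N:8]=[N+:5]=[N-:2])[n:4]c1>>COCc1cc[c:1]2[n:8][n:5][n:2][n:4]2c1`. As drawn, from left to right, this step is an azide-tetrazole ring closure. The reactant is a pyridine with two substituents. The azide chain is attached to C1 through N8, N5 is its middle nitrogen, and N2 is its terminal nitrogen. The drawing places a positive formal charge on N5 and a negative one on N2. The second substituent, a methoxymethyl group, stands on a ring carbon that is separated from N4 by one ring carbon bearing hydrogen. The bond that forms is N4-N2, which joins the terminal nitrogen of the chain to the ring nitrogen. N4 is bonded to two ring neighbours in the reactant and to three atoms in the product. The product is a bicycle in which a tetrazole ring of five atoms, four of them nitrogen, shares C1 and N4 with the six-membered ring, and it is drawn with no formal charges. C1-N8, a single bond in the reactant, gains double-bond character. The level is B3LYP-D3(BJ)/def2-SVP throughout, and the kind of energy is electronic; the structures are the gas-phase ones throughout, and a solvent model is laid on them in single-point calculations; the zero of every barrier is the reactant at its lowest located minimum. For this step a barrier of 20.4 kcal/mol in the gas phase stands beside one of 19.7 kcal/mol in a conductor-like polarizable continuum model of toluene; the shift with the change of medium is -0.7 kcal/mol. Looking at all 414 counted steps of this class, the median of the shifts is -0.6 kcal/mol, and -0.9 kcal/mol to -0.2 kcal/mol is the span of eight in ten; this step is one of the counted; it lies within that span. As for a further step of this class, take 0.6 kcal/mol off its barrier in the gas phase to estimate the one in the conductor-like model of toluene, the margin being 0.4 kcal/mol, the span's greatest distance from the median; what the margin covers is the shift's spread among the counted steps, not a model's error; the margin of this class is larger than half of its median shift (0.4 kcal/mol against 0.6 kcal/mol): in eight of ten counted steps the barrier shifts the same way, by -0.9 kcal/mol at one end and -0.2 kcal/mol at the other. Worked through for this step, 20.4 kcal/mol less 0.6 kcal/mol equals 19.8 kcal/mol, while the conductor-like model of toluene gives 19.7 kcal/mol, and that leaves 0.1 kcal/mol, inside the margin; the barrier in the gas phase, left as it is, lies 0.7 kcal/mol from the value computed in the conductor-like model of toluene.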